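To the forecaster, the first thought was that a carbamoyl group should hop from oxygen to carbon in one go. The forecaster pictured four atoms holding on to each other at once in a small ring. It reasoned that such a ring would give poor overlap, and it reasoned that the migrating carbon would have to be partly bonded to two atoms at once. The forecaster thought that an ester-type bond, which it judged to be strong, would have to be given up as well. The forecaster concluded that these things should make the barrier large. For the geometry, the forecaster expected the old bond to oxygen to be stretched beyond a normal single bond, and it expected the new bond to carbon to be partly made. It thought that both partial bonds would be alike in extent, so that the transition state should be central.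

Now the structures themselves. The reactant is `N[C:9](=O)[O:3]/[CH:2]=[CH:5]/O` and the product is `N[C:9](=O)[C@H:5](O)[CH:2]=[O:3]`. In the reactant C9 carries an amino group and a carbonyl oxygen and is bonded to O3. O3 sits on C2, and C2 is doubly bonded to C5, which bears a hydroxyl group. In the product C9 is bonded to C5, and C2 is an aldehyde carbon. So C9-C5 forms and C9-O3 breaks. Between the two drawings C2-O3 rises to a double bond, and C2-C5 drops to a single bond. The reacting atoms C9, O3, C2 and C5 make up a ring of four atoms at the transition state.

How long are the two partial bonds to C9? The calculation gives 2.19 Å for C9-C5 and 1.87 Å for C9-O3 at the transition state. A word on terms: by bond order is meant the Wiberg bond order in the IAO basis, by charge the IAO charge, at B3LYP-D3(BJ)/def2-SVP on the data set's geometries. The calculation gives a bond order of 0.30 for C9-C5 at the transition state and a bond order of 0.41 for C9-O3. The two bonds of the enol backbone show a bond order of 1.41 for C2-O3 and a bond order of 1.37 for C2-C5. On how far each bond to C9 has come: C9-C5 has made 31% of its change in bond order, and C9-O3 has made 60% of its change in bond order. In the calculation C9-O3 is further along than C9-C5 at the transition state. By this measure the two partial bonds are less alike in extent than the forecaster had guessed. For the pair, on average the two forming and breaking bonds stand at 45% of their change in bond order at the transition state, and the calculation gives a synchronicity of 0.69 at the transition state. The charges come out as 0.51 e on C9 at the transition state, -0.42 e on O3 and -0.10 e on C5.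

What does it cost? For what comes next, energies are given in electronic energy at B3LYP-D3/TZVP in the gas phase, unless something else is named, and a barrier is counted from the reactant as the data set optimised it on its own. The energies are the RGD1 data set's own, at B3LYP-D3/TZVP; the set assigned the saddle point to this reaction with a trained classifier and reports no path followed from it at a DFT level; bond orders and charges are ours, at B3LYP-D3(BJ)/def2-SVP on the data set's geometries. The calculation gives a barrier of 58.8 kcal/mol in electronic energy at B3LYP-D3/TZVP in the gas phase (above the reactant as the data set optimised it on its own). For the balance of the two sides it gives a reaction energy of -10.9 kcal/mol in electronic energy at B3LYP-D3/TZVP in the gas phase (between the molecules of the two sides, each as the data set optimised it on its own). For the way back it gives a reverse barrier of 69.7 kcal/mol in electronic energy at B3LYP-D3/TZVP in the gas phase (above the product as the data set optimised it on its own).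

Now the verdicts, item by item. On the new bond: the blind forecast of 2.10 Å for C9-C5 at the transition state came out 0.09 Å too short, which counts as a hit. On the old bond: the forecast of 1.95 Å for C9-O3 came out 0.08 Å too long, which counts as a hit. On the look of the saddle point: the blind forecast that the transition state would be central holds: this is a central transition state. On the height: the blind forecast of 38.0 kcal/mol for the barrier in electronic energy at B3LYP-D3/TZVP in the gas phase (above the reactant as the data set optimised it on its own) came out 20.8 kcal/mol too low.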